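`CC/[C:1](=[N:7]\C(F)F)[N:9](C)[C:5](C)=O`

C5-N7 has to form and C5-N9 has to break in `CC/[C:1](=[N:7]\C(F)F)[N:9](C)[C:5](C)=O>>CC/[C:1]([N:7](C(F)F)[C:5](C)=O)=[N:9]\C`. Read the left side with care. C5 is the carbonyl carbon of the acetyl group, and it stands on N9, which also carries a methyl group and is joined to C1. N7 is joined to C1 by a double bond and carries the difluoromethyl group. On the right side C5 stands on N7, beside the difluoromethyl group, and N9 keeps its methyl group. The drawing also asks for a change at C1: N9-C1 rises to a double bond and C1-N7 drops to a single bond. As drawn, from left to right, this step is a 1,3-shift of an acyl group between the two nitrogens of an amidine.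

What has to be known about this step, and what has to be known about the numbers themselves? The saddle point and the minima on both sides were optimised at B3LYP-D3(BJ)/def2-SVP in the gas phase, and each other level named below is a single point on those geometries. A sceptic therefore has three questions. How high is the barrier? How much of that figure belongs to the level at which it is taken? And what separates the two sides of the step in energy?

Unless something else is named, an energy here is an electronic energy at B3LYP-D3(BJ)/def2-SVP in the gas phase and a barrier is counted from the reactant at its lowest located minimum.

The shifts come ahead of the barriers. What does the dispersion term do by itself? At B3LYP-D3(BJ)/def2-SVP, in electronic energy, the D3(BJ) dispersion term moves the barrier, counted from the reactant at its lowest located minimum, by 0.8 kcal/mol: the two values count as about the same. What of M06-2X/6-31G(d)? Going from B3LYP-D3(BJ)/def2-SVP to M06-2X/6-31G(d)//B3LYP-D3(BJ)/def2-SVP, in electronic energy in the gas phase, raises the barrier, counted from the reactant at its lowest located minimum, by 3.6 kcal/mol. And the next? Going from B3LYP-D3(BJ)/def2-SVP to ωB97M-V/def2-TZVP//B3LYP-D3(BJ)/def2-SVP, in electronic energy in the gas phase, raises the barrier, counted from the reactant at its lowest located minimum, by 1.2 kcal/mol. And the last? Going from B3LYP-D3(BJ)/def2-SVP to ωB97X-D/6-311+G(d,p)//B3LYP-D3(BJ)/def2-SVP, in electronic energy in the gas phase, moves the barrier, counted from the reactant at its lowest located minimum, by 0.1 kcal/mol: the two values count as about the same.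

A shift is only a difference, and a difference leaves the height open. How high, then, is the barrier itself, level by level? The barrier in electronic energy above the reactant at its lowest located minimum in the gas phase, always with the saddle point and the minima on both sides as optimised at B3LYP-D3(BJ)/def2-SVP, comes to 29.4 kcal/mol at B3LYP-D3(BJ)/def2-SVP, 28.6 kcal/mol at B3LYP/def2-SVP, 33.0 kcal/mol at M06-2X/6-31G(d), 30.6 kcal/mol at ωB97M-V/def2-TZVP and 29.3 kcal/mol at ωB97X-D/6-311+G(d,p).

One question remains. The reactant and the product hold the same atoms in a different arrangement, and what separates them in energy still has to be asked for. The calculation shows a reaction energy that comes to 2.0 kcal/mol between the reactant and the product, each at its lowest located minimum, in electronic energy at B3LYP-D3(BJ)/def2-SVP in the gas phase. Next in the same order of levels comes a reaction energy that comes to 2.3 kcal/mol between the reactant and the product, each at its lowest located minimum, in electronic energy at B3LYP/def2-SVP//B3LYP-D3(BJ)/def2-SVP in the gas phase. Then stands a reaction energy that comes to 1.5 kcal/mol between the reactant and the product, each at its lowest located minimum, in electronic energy at M06-2X/6-31G(d)//B3LYP-D3(BJ)/def2-SVP in the gas phase. The two remaining levels bring a reaction energy that comes to 2.7 kcal/mol between the reactant and the product, each at its lowest located minimum, in electronic energy at ωB97M-V/def2-TZVP//B3LYP-D3(BJ)/def2-SVP in the gas phase and a reaction energy that comes to 2.7 kcal/mol between the reactant and the product, each at its lowest located minimum, in electronic energy at ωB97X-D/6-311+G(d,p)//B3LYP-D3(BJ)/def2-SVP in the gas phase.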